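`C[N-:6][N+:5]#[C:2]C(F)(F)F.COC[CH:3]=[C:8](C)C>>COC[C@@H:3]1[C:2](C(F)(F)F)=[N:5][N:6](C)[C:8]1(C)C`

`C[N-:6][N+:5]#[C:2]C(F)(F)F.C[C:8](C)=[CH:3]C1CC1>>C[N:6]1[N:5]=[C:2](C(F)(F)F)[C@@H:3](C2CC2)[C:8]1(C)C`

The pair shown is made of two reactions of a single class: each time, from left to right as drawn, a 1,3-dipolar cycloaddition of a nitrile imine to an alkene.

The single change between the two structures is the group on C3: a methoxymethyl group in the methoxymethyl member, a cyclopropyl group in the cyclopropyl member. On the left-hand side of each reaction stand two molecules. One is the same in both members: a chain of C2, N5 and N6, with a trifluoromethyl group on C2, a methyl group on N6, a triple bond between C2 and N5, a formal positive charge on N5 and a formal negative charge on N6. The other is an alkene with a double bond between C3 and C8; C8 bears two methyl groups, and C3 bears one hydrogen and the group that varies. On the right-hand side of each reaction stands one molecule with a ring of five atoms: C2, C3, C8, N6 and N5. Two bonds are new on that side, C2-C3 and N6-C8, and these close the ring. C3-C8 drops to a single bond. C2-N5 is a double bond there, and the formal charges on N5 and N6 are gone. No drawn bond breaks. On both sides the group that varies sits directly on C3, an atom whose bonds change. In the methoxymethyl member its methylene carbon is joined to C3, and that carbon bears the oxygen of the methoxy group; in the cyclopropyl member a carbon of the three-membered ring is joined to C3. On the right-hand side C3 is a ring atom between C2 and C8.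

Either member's reaction energy is a difference between the separate, relaxed molecules of the two sides: right-hand side less left-hand side; a difference of 1.0 kcal/mol or less is too close to call; above that, the lower reaction energy is the more negative or less positive one; the same structures, optimised at B3LYP-D3(BJ)/def2-SVP, are used for both kinds of energy, and the harmonic frequencies come from that level; the level B3LYP-D3(BJ)/def2-SVP and the gas phase are common to the four reaction energies; each free energy is that of ideal gases at 1 atm and 298.15 K; both reactions join two molecules into one; the entropy lost with the free motion of two molecules enters only the free energy, with a plus sign.

In electronic energy, -73.1 kcal/mol is computed as the reaction energy of the methoxymethyl member, -70.5 kcal/mol as that of the cyclopropyl member: the methoxymethyl member is lower in reaction energy by 2.6 kcal/mol.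

In free energy the methoxymethyl member shows a reaction energy of -51.4 kcal/mol, the cyclopropyl member one of -48.5 kcal/mol; the methoxymethyl member's reaction energy is the lower of the two, by 2.9 kcal/mol.

Subtracting the methoxymethyl member's reaction energy from the cyclopropyl member's gives the energy of a formal exchange: the cyclopropyl member's reaction forwards, the methoxymethyl member's backwards.

As the kind of energy changes, the methoxymethyl member's reaction energy shifts by +21.7 kcal/mol, the cyclopropyl member's by +22.0 kcal/mol; the difference between the two changes by 0.3 kcal/mol, from +2.6 kcal/mol to +2.9 kcal/mol.

From 213 reactions of this class 178 pairs were formed and counted: one reaction energy shifts by 19.4 kcal/mol and a pair's difference by 0.4 kcal/mol (median sizes); in eight pairs out of ten the difference changes by 0.8 kcal/mol at most; of 123 pairs with a lower member in electronic energy, that member is still the lower in free energy in 113, the other one in none, and the call is too close in 10; this pair was itself counted for the class.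

On a further pair from this class, carry the difference in electronic energy over unchanged; eight times out of ten the difference in free energy lies within 0.8 kcal/mol of that; of the 123 ranked pairs the ranking survives in 113; single reaction energies are shifted at least twice as much, 19.4 kcal/mol against 0.4 kcal/mol in the median; what is measured is the change of the kind of energy, not the error of the harmonic treatment.

Held against that rule, this pair's difference changes by 0.3 kcal/mol, within the rule's 0.8 kcal/mol; the methoxymethyl member stays the lower member, in electronic energy and in free energy.

How often such an estimate holds was counted on some computed cases of the class; for further cases it may hold less often.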